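Two bonds break in `COC(=O)[C:6]1=[C:9](c2ccc(C#N)cc2)[CH2:3][C:5](=O)[O:8][CH2:4]1>>COC(=O)[C:6]([C:9](c1ccc(C#N)cc1)=[CH2:3])=[CH2:4].O=[C:5]=[O:8]`, C3-C5 and C4-O8, and no bond forms between atoms that start apart; the ring opens at both places and the one molecule becomes two. The reactant is a neutral cyclic ester with a six-membered ring of five carbons and one oxygen. C5 is the ring's carbonyl carbon: it carries a doubly bonded oxygen and is single-bonded to the ring oxygen O8 and to the methylene carbon C3. O8 is bonded on its other side to a second methylene carbon, C4. C3 and C4 each bear two hydrogens and are attached to the two carbons of the ring's carbon-carbon double bond, C9 and C6 respectively. C6 carries a methyl ester group, bonded through its carbonyl carbon. C9 carries a phenyl ring with a cyano group in the para position. Neither of these two alkene carbons bears a hydrogen. C3-C9 rises to a double bond, C6-C4 rises to a double bond, and C9-C6 drops to a single bond. O8-C5 rises to a double bond, which leaves C5 between two doubly bonded oxygens in carbon dioxide. The other product is a diene, with C3 and C4 as its two methylene ends. As drawn, this reaction is a retro-hetero-Diels-Alder loss of carbon dioxide from a 3,6-dihydro-2-pyranone to a diene; a card (a summary in numbers, counted over reactions of one class) of that class is counted over 38 such reactions that we have computed ourselves; these reactions all start from a 3,6-dihydro-2-pyranone with groups at positions 4 and 5, at least one of them an aryl or hetaryl group. The setting: electronic energy, ωB97M-V/def2-TZVP//B3LYP-D3(BJ)/def2-SVP, the gas phase; a barrier is measured from the minimum at the reactant end of the path. On the card the middle eight tenths of the barriers run from 43.0 kcal/mol to 48.5 kcal/mol, around a median of 44.5 kcal/mol. For a member left out, the estimate by the others' median lies 1.7 kcal/mol from its calculated barrier on the mean; it comes within two kcal/mol for 71% of the members. The card's estimate for this reaction, made without it, comes to 44.6 kcal/mol. Computed, this reaction's barrier comes to 44.1 kcal/mol. Held against the range that eight in ten of the card's barriers fill, this barrier lies inside it. The estimate stands 0.5 kcal/mol too high, which is smaller than the 1.7 kcal/mol that the card errs by on the mean. At the saddle point, eight of ten of the card's reactions show C3-C5 at 1.70 Å to 1.78 Å; estimate 1.75 Å, calculation 1.79 Å; eight of ten of the card's reactions show C4-O8 at 2.17 Å to 2.25 Å; estimate 2.22 Å, calculation 2.20 Å.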